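In `O=[C:3]1[CH2:6][C@H:9](C(F)(F)F)[CH2:5]1` a trifluoromethyl group and one hydrogen sit on C9, and a carbonyl oxygen sits on C3; the methylene carbons C5 and C6 each link C3 to C9, closing a four-membered carbon ring. Neither methylene carbon carries a substituent. The step as drawn is `O=[C:3]1[CH2:6][C@H:9](C(F)(F)F)[CH2:5]1>>O=[C:3]=[CH2:6].FC(F)(F)[CH:9]=[CH2:5]`. The step drawn here, read from left to right, is a [2+2] cycloreversion of a cyclobutanone to a ketene and an alkene. Two ring bonds break, C6-C9 and C5-C3, and the ring is gone from both products. C6-C3 rises to a double bond, and in the ketene `[CH2:6]=[C:3]=O` C3 has double bonds to oxygen and to C6, which is now a methylene end. C9-C5 rises to a double bond in the alkene `[CH2:5]=[CH:9]C(F)(F)F`, where C5 is a methylene end and the trifluoromethyl group stands on doubly bonded C9. Gas phase, electronic energies, barriers from the reactant at its lowest located minimum; the geometries come from B3LYP-D3(BJ)/def2-SVP. The barrier of this step: 58.2 kcal/mol at B3LYP/def2-SVP; 57.7 kcal/mol at B3LYP-D3(BJ)/def2-SVP; the move, -0.5 kcal/mol. The 44 steps of its class computed alike show -0.8 kcal/mol in the median for that change, eight of ten between -1.3 kcal/mol and -0.3 kcal/mol: this step lies inside that span. With the median of the class added, the barrier at B3LYP/def2-SVP met the one at B3LYP-D3(BJ)/def2-SVP within 0.5 kcal/mol in eight of ten or more of the counted steps; the same sum and allowance serve for a next step computed alike. Taken as it is, this step's barrier at B3LYP/def2-SVP misses the one at B3LYP-D3(BJ)/def2-SVP by 0.5 kcal/mol; adding the median gives 57.4 kcal/mol and leaves 0.3 kcal/mol: within the allowance. This step is itself among the 44 steps counted.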